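What has to happen to the bonds in `O=C/[CH:3]=[CH:2]/C(F)(F)F.C[C:8](=[O:4])[O:1][OH:6]>>O=C[C@@H:3]1[C@@H:2](C(F)(F)F)[O:6]1.C[C:8]([OH:4])=[O:1]`, and how high is the barrier of this step?

Three bonds have to be made, C3-O6, C2-O6 and H6-O4, and two have to be broken, O6-H6 and O6-O1. The step drawn here, read from left to right, is an epoxidation of an alkene by a peracid (the Prilezhaev reaction).

The alkene is `O=C/[CH:3]=[CH:2]/C(F)(F)F`, a chain of four carbons. C3 carries the aldehyde group and one hydrogen, and C2 carries the trifluoromethyl group and one hydrogen. Between C3 and C2 lies the double bond of this molecule, drawn trans.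

The peracid is `C[C:8](=[O:4])[O:1][OH:6]`, peracetic acid. Its C8 carries a methyl group, is double-bonded to O4 and singly bonded to O1. O1 is joined to O6, and O6 carries H6, so the molecule ends in a peroxide link with a hydrogen on its outer oxygen.

Now read across the arrow. O6 is the atom handed over: it gives up O1 and H6 and takes C3 and C2 as its new partners. C3-C2 drops to a single bond. C3, C2 and O6 now make a three-membered ring, the epoxide `O=C[C@H:3]1[O:6][C@@H:2]1C(F)(F)F`, in which C3 still bears the aldehyde group and C2 the trifluoromethyl group. H6 ends on O4. On the peracid's side, O1-C8 rises to a double bond and C8-O4 drops to a single bond, so O1 is now the carbonyl oxygen and O4 the hydroxyl oxygen of acetic acid, `C[C:8](=[O:1])[OH:4]`. The methyl group stays on C8.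

Gas phase, electronic energies, barriers from the separated molecules; the geometries come from B3LYP-D3(BJ)/def2-SVP. -4.2 kcal/mol: by so much this step's barrier moves from B3LYP/def2-SVP, 21.0 kcal/mol, to B3LYP-D3(BJ)/def2-SVP, 16.8 kcal/mol. That move has a median of -4.4 kcal/mol in its class (176 steps computed alike) and runs from -5.4 kcal/mol to -3.5 kcal/mol in eight of ten: this step lies inside that span. For a next step of this class computed alike: add the class's median to the barrier at B3LYP/def2-SVP and allow for 1.0 kcal/mol: in eight of ten or more of these steps the sum lay that near the barrier at B3LYP-D3(BJ)/def2-SVP. For this step too the sum came within the allowance: 16.6 kcal/mol, 0.2 kcal/mol from its barrier at B3LYP-D3(BJ)/def2-SVP; with nothing added the two barriers lie 4.2 kcal/mol apart; this step is itself among the 176 steps counted. This step's barrier is better taken from ωB97M-V/def2-TZVP, which on the same geometries gives 31.0 kcal/mol.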